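`C[Se@:8](=[O:4])[C:3](C)(CC(F)(F)F)[CH3:2]`

The bonds at stake are H2-O4, H2-C2 and C3-Se8, in this step: `C[Se@:8](=[O:4])[C:3](C)(CC(F)(F)F)[CH3:2]>>C[Se:8][OH:4].C[C:3](CC(F)(F)F)=[CH2:2]`. The step drawn here, read from left to right, is a selenoxide syn elimination. The starting material is one molecule with selenium at its centre. Se8 carries a methyl group, the doubly bonded oxygen O4 and the carbon C3, and the drawing gives Se8 a fixed configuration. C3 bears no hydrogen: its other three bonds go to a methyl group, a trifluoroethyl group and C2. C2 is a second methyl group on C3, and H2 is one of its three hydrogens. H2-O4 forms, H2-C2 breaks and C3-Se8 breaks, and one molecule becomes two. At the saddle point the reacting atoms form a ring of five atoms: Se8, O4, H2, C2 and C3. In the alkene, C2-C3 rises to a double bond, and C2 is now a methylene end. In the selenium product, Se8-O4 drops to a single bond, O4 bears the former H2 as a hydroxyl group, and Se8 bears its methyl group and O4. Counted from the reactant at its lowest located minimum: electronic energies, gas phase, geometries from B3LYP-D3(BJ)/def2-SVP throughout. At B3LYP/def2-SVP this step's barrier is 17.2 kcal/mol, at B3LYP-D3(BJ)/def2-SVP 17.9 kcal/mol: a move by +0.7 kcal/mol. In its class the 151 steps computed alike have a median move of +0.8 kcal/mol; eight of ten moves range from +0.1 kcal/mol to +1.9 kcal/mol: this step lies inside that span. The allowance is larger than the size of the class's median move, +0.8 kcal/mol, and carries more weight; for a next step computed alike, put the B3LYP-D3(BJ)/def2-SVP barrier at the B3LYP/def2-SVP barrier plus the class's median, allowance 1.1 kcal/mol: of the steps counted, eight of ten or more bear that out. If nothing is added, this step's barrier at B3LYP/def2-SVP is 0.7 kcal/mol off the one at B3LYP-D3(BJ)/def2-SVP; with the median added the sum reads 18.0 kcal/mol and misses by 0.1 kcal/mol: within the allowance. This step is itself among the 151 steps counted. B3LYP-D3(BJ)/def2-SVP puts this step's barrier too low: on the same geometries ωB97M-V/def2-TZVP gives 26.1 kcal/mol.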